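`C/[N+:6]([O-:7])=[CH:1]/C1CC1.N#CC[C:5]#[CH:8]`

The bonds to make are C1-C5 and O7-C8, as drawn in `C/[N+:6]([O-:7])=[CH:1]/C1CC1.N#CC[C:5]#[CH:8]>>C[N:6]1[O:7][CH:8]=[C:5](CC#N)[C@@H:1]1C1CC1`. C1 is the carbon of the nitrone and carries the cyclopropyl ring. N6 carries the methyl group and O7. On the alkyne, C5 bears the cyanomethyl arm and C8 is the terminal carbon. C1-N6, drawn double, drops to a single bond, and C5-C8, drawn triple, ends as a double bond. The new ring has five atoms: C1, C5, C8, O7 and N6. The step drawn here, read from left to right, is a 1,3-dipolar cycloaddition of a nitrone to an alkyne.

Anyone planning this reaction asks how high the barrier is. Which number earns that name, when one saddle point can be quoted in several kinds of energy and from two starting points?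

Energies are given in electronic energy at ωB97M-V/def2-TZVP//B3LYP-D3(BJ)/def2-SVP in the gas phase and a barrier is counted from the separated molecules, unless something else is named. On that footing the calculation gives a barrier of 10.5 kcal/mol at ωB97M-V/def2-TZVP//B3LYP-D3(BJ)/def2-SVP in the gas phase, in electronic energy, above the separated molecules. Next on the ladder comes a barrier of 11.9 kcal/mol at ωB97M-V/def2-TZVP//B3LYP-D3(BJ)/def2-SVP in the gas phase, in electronic energy with zero-point energy, above the separated molecules. The following rung is a barrier of 11.3 kcal/mol at ωB97M-V/def2-TZVP//B3LYP-D3(BJ)/def2-SVP in the gas phase, in enthalpy, above the separated molecules. Then the computed saddle point stands at a barrier of 25.2 kcal/mol at ωB97M-V/def2-TZVP//B3LYP-D3(BJ)/def2-SVP in the gas phase, in free energy (harmonic, 1 atm), above the separated molecules.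

The treatment of low modes after Grimme gives each vibration an entropy between that of a harmonic oscillator and that of a free rotor, nearer the rotor the softer the vibration, while zero-point energy and enthalpy stay harmonic. This treatment brings a barrier of 25.5 kcal/mol at ωB97M-V/def2-TZVP//B3LYP-D3(BJ)/def2-SVP in the gas phase, in free energy (low modes after Grimme, 1 atm), above the separated molecules. A change of standard state brings a barrier of 23.3 kcal/mol at ωB97M-V/def2-TZVP//B3LYP-D3(BJ)/def2-SVP in the gas phase, in free energy (harmonic, 1 M), above the separated molecules. The same change on the low-mode count brings a barrier of 23.6 kcal/mol at ωB97M-V/def2-TZVP//B3LYP-D3(BJ)/def2-SVP in the gas phase, in free energy (low modes after Grimme, 1 M), above the separated molecules.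

All of these start from the separated molecules. The two partners also form a complex, which offers a second place to start. The calculation has a barrier of 18.9 kcal/mol at ωB97M-V/def2-TZVP//B3LYP-D3(BJ)/def2-SVP in the gas phase, in electronic energy, above the complex of the two partners. On the free-energy side it has a barrier of 21.1 kcal/mol at ωB97M-V/def2-TZVP//B3LYP-D3(BJ)/def2-SVP in the gas phase, in free energy (low modes after Grimme, 1 M), above the complex of the two partners.

How far apart do the two zeros lie? Counted from the complex of the two partners the barrier in electronic energy at B3LYP-D3(BJ)/def2-SVP in the gas phase is 10.6 kcal/mol higher than counted from the separated molecules. One caution: in a basis of this size each partner borrows the other's basis functions once the two are close, which lowers the complex and the transition state by a few kcal/mol against the separated molecules (basis-set superposition).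

Where does the step lead? The path shows a reaction energy of -41.9 kcal/mol at B3LYP-D3(BJ)/def2-SVP in the gas phase, in electronic energy, between the minima at the two ends of the path. It also shows a reaction energy of -43.9 kcal/mol at ωB97M-V/def2-TZVP//B3LYP-D3(BJ)/def2-SVP in the gas phase, in electronic energy, between the minima at the two ends of the path.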